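How high is the barrier of `[N:3]1(C[C@H](O)[C@H](O)[C@H]1CO)Cc1cccc2c1nc(C)cc2Cl.c1cc(ccc1[CH2:6][Br:4])F>>Cc1cc(Cl)c2cccc(C[N@@+:3]3([CH2:6]c4ccc(F)cc4)C[C@H](O)[C@H](O)[C@H]3CO)c2n1.[Br-:4]`, and what are the lengths of N3-C6 and C6-Br4 in the transition structure?

The forecaster reasoned that two neutral molecules would give a cation and an anion, so the transition state should carry strong charge separation. It argued that the step would have to rely on attraction within the developing ion pair. The aromatic ring next to C6 should ease the barrier, and bromide should be a good leaving group. The forecaster thought that the hydroxyl groups and the hydroxymethyl arm could act as a partial shell around the departing bromide. It reasoned that the reactants might enjoy part of this gain too, which would limit it. It argued that the quinolinylmethyl group on N3 and the substituted ring carbon beside it would make the quaternary centre costly. The forecaster judged that these influences would partly cancel in the barrier. It expected C6-Br4 to be stretched at the transition state, because charge separation would demand the departure of bromide and the hydroxyl groups should encourage it. N3-C6 should be forming, and the groups around N3 should keep it somewhat longer than in a compact case.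

As drawn, the step is an SN2 attack on an alkyl halide by a tertiary amine.

N3-C6 forms and C6-Br4 breaks; in the product N3 carries four carbon groups and a formal positive charge, and bromide is the anion.

Behind energies and coordinates stands OrbMol v2 (a neural network potential). Energies are gas-phase electronic energy, counted from the complex of both partners, unless said otherwise.

For this step the computation gives a barrier of 25.0 kcal/mol. The blind forecast of 19.0 kcal/mol for the barrier was 6.0 kcal/mol too low. The path began from a single starting conformer.

Now the geometry of the saddle point. The three reacting atoms stand with N3-C6-Br4 at 162° in the transition state. GFN2-xTB gave the Wiberg bond orders and the charges. The two changing bonds show an N3-C6 bond order of 0.32 in the transition state and a C6-Br4 bond order of 0.46. As for the two partners, the substrate has given up charge at the saddle point, and the fluorobenzyl bromide has taken up charge at the saddle point.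

The lengths come next. Between N3 and C6 the computation gives an N3-C6 distance of 1.53 Å at the product end and an N3-C6 distance of 2.04 Å at the saddle point. The guess of 2.10 Å for N3-C6 proved 0.06 Å too long.

The bond to bromine shows C6-Br4 of length 1.96 Å at the path's start and a C6-Br4 distance of 2.59 Å in the transition structure. The guess of 2.50 Å for C6-Br4 was 0.09 Å too short. The potential was trained to match ωB97M-V/def2-TZVPD.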